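What happens at each reacting atom when tert-butyl azide meets acrylamide, and how high is the barrier of that step?

Look at the groups on the reacting atoms, and take them from the reaction as drawn: `CC(C)(C)[N:6]=[N+:3]=[N-:2].NC(=O)[CH:1]=[CH2:5]>>CC(C)(C)[N:6]1[N:3]=[N:2][C@H:1](C(N)=O)[CH2:5]1`. The step drawn here, read from left to right, is a 1,3-dipolar cycloaddition of an azide to an alkene. In the azide, a chain of three nitrogen atoms runs N6, N3, N2. N6 carries the tert-butyl group, a carbon with three methyl groups that is bonded directly to it. N3, in the middle of the chain, bears the formal positive charge. N2, at the free end, bears the formal negative charge and carries no substituent. In acrylamide, the reacting pair is C1 and C5, joined by a double bond. C5 is a methylene end with two hydrogens. C1 carries one hydrogen and the amide group, attached through its carbonyl carbon; the oxygen and the amino nitrogen of that group take no part in the bond changes.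

Now pair up the ends. N6 is joined to C5 by a new bond, and N2 is joined to C1 by a new bond, so two bonds form. Among the bonds already present, C5-C1 drops to a single bond, and N6-N3 drops to a single bond. N3-N2 is drawn as a double bond on both sides of the arrow. No atom is lost: every atom of both molecules ends up in the one product, `CC(C)(C)[N:6]1[CH2:5][C@@H:1](C(N)=O)[N:2]=[N:3]1`. Its new ring has five atoms and carries no formal charges, and C1 is now a stereocentre bearing hydrogen, the amide group, N2 and C5.

Counted from the separated molecules: electronic energies, gas phase, geometries from B3LYP-D3(BJ)/def2-SVP throughout. The barrier of this step: 8.1 kcal/mol at B3LYP-D3(BJ)/def2-SVP; 12.8 kcal/mol at B3LYP-D3(BJ)/def2-TZVP; the move, +4.7 kcal/mol. The class's own record, 443 steps computed alike: a median move of +4.2 kcal/mol, eight of ten from +3.4 kcal/mol to +5.3 kcal/mol: this step lies inside that span. In eight of ten or more of these steps the class's median, added to the barrier at B3LYP-D3(BJ)/def2-SVP, gave the barrier at B3LYP-D3(BJ)/def2-TZVP to within 1.1 kcal/mol: on a next step of the class computed alike allow for that much. Held against this step: the sum, 12.3 kcal/mol, lies 0.5 kcal/mol from the barrier at B3LYP-D3(BJ)/def2-TZVP, 12.8 kcal/mol: inside the allowance.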